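How high is the barrier of this step, when one saddle point can be quoted as several different numbers?

Let us begin with the drawing and see what sits where: `CS(=O)(=O)[N:3]=[N+:9]=[N-:5].CCC[C:6]#[C:7]C>>CCC[c:6]1[n:5][n:9][n:3](S(C)(=O)=O)[c:7]1C`. N3 is the end of the azide that carries the sulfonyl group, which has a methyl group on its sulfur. N5 is the bare end of the azide, and N9 stands between them. On the alkyne, C7 bears a methyl group and C6 bears a propyl group. Two bonds form, N3-C7 and N5-C6, and the product has a five-membered ring of N3, N9, N5, C6 and C7.

As drawn, from left to right, this step is a 1,3-dipolar cycloaddition of an azide to an alkyne.

Now think about what one might foresee from these structures alone. The forecaster reasoned that the sulfonyl group would pull electron density from the azide. It expected that pull to let the alkyne engage more readily than with a plain alkyl azide. The forecaster judged that bending the linear azide and the linear alkyne into the ring geometry would be the main origin of the barrier. It expected a further cost from the sulfonyl group meeting the methyl-bearing carbon. For the overall energy, the forecaster reasoned that the two new sigma bonds and the new ring should release energy. It expected the sulfonyl group on the ring nitrogen and the neighbouring groups to trim that gain.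

Before we quote a value, we must fix its terms: unless something else is named, an energy here is an electronic energy at ωB97M-V/def2-TZVP on geometries from B3LYP-D3(BJ)/def2-SVP in the gas phase and a barrier is counted from the complex of the two partners. On those terms the calculation finds a 24.8 kcal/mol barrier at ωB97M-V/def2-TZVP//B3LYP-D3(BJ)/def2-SVP in the gas phase, in electronic energy, above the complex of the two partners. The blind forecast of 25.0 kcal/mol for the barrier in electronic energy above the complex of the two partners at ωB97M-V/def2-TZVP//B3LYP-D3(BJ)/def2-SVP in the gas phase lies 0.2 kcal/mol over the calculated value and counts as a hit.

That value is one kind of energy among several, so let us walk through the others in turn, starting from the bare electronic energy. Zero-point energy is the vibrational energy that a molecule keeps even at absolute zero. With that term in place, next comes a 24.7 kcal/mol barrier at ωB97M-V/def2-TZVP//B3LYP-D3(BJ)/def2-SVP in the gas phase, in electronic energy with zero-point energy, above the complex of the two partners. The barrier, counted from the complex of the two partners, moves by 0.1 kcal/mol when electronic energy with zero-point energy takes the place of electronic energy at B3LYP-D3(BJ)/def2-SVP in the gas phase: the two values count as about the same. Enthalpy gives a 23.8 kcal/mol barrier at ωB97M-V/def2-TZVP//B3LYP-D3(BJ)/def2-SVP in the gas phase, in enthalpy, above the complex of the two partners. Free energy is the next stop, with a 26.6 kcal/mol barrier at ωB97M-V/def2-TZVP//B3LYP-D3(BJ)/def2-SVP in the gas phase, in free energy (harmonic, 1 atm), above the complex of the two partners. The barrier, counted from the complex of the two partners, rises by 1.8 kcal/mol when free energy (harmonic, 1 atm) takes the place of electronic energy at B3LYP-D3(BJ)/def2-SVP in the gas phase. The treatment of the low modes gives a 25.9 kcal/mol barrier at ωB97M-V/def2-TZVP//B3LYP-D3(BJ)/def2-SVP in the gas phase, in free energy (low modes after Grimme, 1 atm), above the complex of the two partners. The barrier, counted from the complex of the two partners, rises by 1.1 kcal/mol when free energy (low modes after Grimme, 1 atm) takes the place of electronic energy at B3LYP-D3(BJ)/def2-SVP in the gas phase. The last choice is the standard state, which gives a 26.6 kcal/mol barrier at ωB97M-V/def2-TZVP//B3LYP-D3(BJ)/def2-SVP in the gas phase, in free energy (harmonic, 1 M), above the complex of the two partners and a 25.9 kcal/mol barrier at ωB97M-V/def2-TZVP//B3LYP-D3(BJ)/def2-SVP in the gas phase, in free energy (low modes after Grimme, 1 M), above the complex of the two partners.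

Now let us keep the structures and change the method that supplies the energy. One set of structures, the saddle point and the minima on both sides as optimised at B3LYP-D3(BJ)/def2-SVP, gives a barrier in electronic energy above the complex of the two partners in the gas phase of 22.7 kcal/mol at B3LYP-D3(BJ)/def2-SVP, 22.3 kcal/mol at B3LYP-D3(BJ)/def2-TZVP, 27.8 kcal/mol at M06-2X/def2-TZVP, 22.1 kcal/mol at PBE0-D3(BJ)/def2-SVP and 24.8 kcal/mol at ωB97M-V/def2-TZVP. Each of the other methods can also be set against the one that made the geometries. With B3LYP-D3(BJ)/def2-SVP as the reference, B3LYP-D3(BJ)/def2-TZVP//B3LYP-D3(BJ)/def2-SVP moves the barrier, counted from the complex of the two partners, by no more than 0.4 kcal/mol, in electronic energy in the gas phase: the two values count as about the same. With B3LYP-D3(BJ)/def2-SVP as the reference, PBE0-D3(BJ)/def2-SVP//B3LYP-D3(BJ)/def2-SVP moves the barrier, counted from the complex of the two partners, by no more than 0.6 kcal/mol, in electronic energy in the gas phase: the two values count as about the same. With B3LYP-D3(BJ)/def2-SVP as the reference, M06-2X/def2-TZVP//B3LYP-D3(BJ)/def2-SVP gives a barrier, counted from the complex of the two partners, that is 5.1 kcal/mol higher, in electronic energy in the gas phase.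

Finally, let us see where the step leads. The path ends with a reaction energy of -57.4 kcal/mol at B3LYP-D3(BJ)/def2-SVP in the gas phase, in electronic energy, between the minima at the two ends of the path. The calculation also finds a reaction energy of -59.6 kcal/mol at ωB97M-V/def2-TZVP//B3LYP-D3(BJ)/def2-SVP in the gas phase, in electronic energy, between the minima at the two ends of the path. The blind forecast of -54.0 kcal/mol for the reaction energy in electronic energy between the minima at the two ends of the path at ωB97M-V/def2-TZVP//B3LYP-D3(BJ)/def2-SVP in the gas phase lies 5.6 kcal/mol over the calculated value.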